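In `CC(N(N)N)[CH2:4][OH:9]>>CC(N(N)N)[CH:4]=[O:9].[H][H]`, which bonds have to change, and how far does the barrier of that step depend on the kind of calculation?

H9-H4 has to be made, and C4-H4 and O9-H9 have to be broken. The class of this step gathers steps that start from one molecule, drawn from two public data sets and recomputed alike, in each of which, as here, a hydrogen-hydrogen bond forms, a carbon-hydrogen bond breaks, a hydrogen-oxygen bond breaks and a carbon-oxygen single bond becomes a double bond. The sorting looks at the changing bonds and at which of them share an atom, at nothing beyond in the molecule; the members hold up to 9 non-hydrogen atoms.

The reactant is a single open-chain molecule, a primary alcohol. Its hydroxyl group is O9 with H9 on it, and O9 is joined to C4. C4 is a methylene carbon: it bears H4, a second hydrogen that carries no label, and the neighbouring carbon of the chain. That neighbouring carbon bears a methyl group, one hydrogen and a nitrogen, and this nitrogen bears two amino groups. H4 sits on C4 and H9 on O9, so the two hydrogens that are to meet stand on neighbouring atoms, joined through C4-O9. At the saddle point H9, H4, C4 and O9 form a ring of four atoms. One molecule goes in and two come out. What is new on the product side is an aldehyde and a molecule of dihydrogen: C4-O9 rises to a double bond, C4 now bears one hydrogen, O9 bears none, and H9-H4 is the new bond of the dihydrogen.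

Electronic energies in the gas phase, barriers from the minimum at the reactant end of the path; both levels on geometries from B3LYP-D3(BJ)/def2-SVP. At B3LYP-D3(BJ)/def2-SVP this step's barrier is 97.6 kcal/mol, at ωB97M-V/def2-TZVP 97.8 kcal/mol: a move by +0.2 kcal/mol. The 106 steps of its class computed alike show +2.6 kcal/mol in the median for that change, eight of ten between +1.9 kcal/mol and +5.4 kcal/mol: this step lies under the lower end of that span. The class's median move, +2.6 kcal/mol, is smaller than the allowance, so it is the allowance that counts; for a next step of this class computed alike, add the class's median to its barrier at B3LYP-D3(BJ)/def2-SVP and allow 2.8 kcal/mol either way for the barrier at ωB97M-V/def2-TZVP: eight of ten or more of the counted steps lay inside. Taken as it is, this step's barrier at B3LYP-D3(BJ)/def2-SVP misses the one at ωB97M-V/def2-TZVP by 0.2 kcal/mol; with the median added it reads 100.2 kcal/mol and misses by 2.4 kcal/mol: within the allowance; here the barrier at B3LYP-D3(BJ)/def2-SVP taken as it is lies nearer than the sum; that allowance is the span's longer side from the median: a step can lie beyond the end nearer the median and within the allowance. The 106 steps counted include this step.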